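Two features of the drawn structures frame this case. The azide `CSc1ccc([N:6]=[N+:7]=[N-:2])cc1` is a chain of three nitrogens: N6 carries the aryl ring, which has a methylthio group para to the azide, N7 stands in the middle, and N2 is the terminal nitrogen, bonded only to N7. The alkene `N#C[C:4](C#N)=[CH2:5]` has two distinct ends: C4 carries both cyano groups, and C5 is a methylene end. The two ends of the nitrogen chain can close onto these two carbons in two ways, and both start from the same pair of molecules.

On the substituted carbon at terminal nitrogen path, `CSc1ccc([N:6]=[N+:7]=[N-:2])cc1.N#C[C:4](C#N)=[CH2:5]>>CSc1ccc([N:6]2[N:7]=[N:2][C:4](C#N)(C#N)[CH2:5]2)cc1`, N6-C5 forms and N2-C4 forms, giving `CSc1ccc(N2CC(C#N)(C#N)N=N2)cc1`. On the substituted carbon at substituted nitrogen path, `CSc1ccc([N:6]=[N+:7]=[N-:2])cc1.N#C[C:4](C#N)=[CH2:5]>>CSc1ccc([N:6]2[N:7]=[N:2][CH2:5][C:4]2(C#N)C#N)cc1`, the pairing is crossed: N6-C4 forms and N2-C5 forms, giving `CSc1ccc([N:6]2[N:7]=[N:2][CH2:5][C:4]2(C#N)C#N)cc1`. Each product is drawn with a five-membered ring of three nitrogens and two carbons, and the two products are isomers. The carbon bearing the cyano groups is bonded to N2 in the one and to N6 in the other. The aryl ring stays on N6 throughout, and the cyano groups stay on C4. What can the structures alone leave open? How high does each transition state stand above the separated molecules, and do the two ring products differ in energy?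

By bond order is meant the Wiberg bond order in the IAO basis, at B3LYP-D3(BJ)/def2-SVP. Each path has two new bonds to watch, and the drawings say nothing on how far each has come at the saddle point. Take the pairing of N6 with the methylene end: N6-C5 stands at 48% of its change in bond order at the transition state of the substituted carbon at terminal nitrogen path, and N2-C4 stands at 26% of its change in bond order. Now the crossed pairing: N6-C4 stands at 21% of its change in bond order at the transition state of the substituted carbon at substituted nitrogen path, and N2-C5 stands at 51% of its change in bond order. The reacting atoms of this path form a ring of five atoms at its transition state.

Both transition states can now be placed on one scale. Energies are given in electronic energy at ωB97M-V/def2-TZVP//B3LYP-D3(BJ)/def2-SVP in the gas phase, unless something else is named, and a barrier is counted from the separated molecules. How high are the two barriers? From the substituted carbon at substituted nitrogen path to the substituted carbon at terminal nitrogen path the barrier in electronic energy above the separated molecules at ωB97M-V/def2-TZVP//B3LYP-D3(BJ)/def2-SVP in the gas phase goes down by 2.3 kcal/mol, from 16.8 kcal/mol to 14.5 kcal/mol. At ωB97M-V/def2-TZVP, the substituted carbon at terminal nitrogen path is favoured over the substituted carbon at substituted nitrogen path, of the paths computed. That verdict belongs to this level: the levels tried divide on which path to name, and only a part of them name this one.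

Where, then, do the two transition states differ? The overall progress of the forming bonds comes next. The mean share of their change in bond order that the two forming bonds have made at the transition state of the substituted carbon at substituted nitrogen path, 36%, and that at the transition state of the substituted carbon at terminal nitrogen path, 37%, are about the same. As for their place on the path, the transition state is early in both paths. Which of the two new bonds has come further on each path? At the transition state of the substituted carbon at terminal nitrogen path, N6-C5 is further along than N2-C4, and at the transition state of the substituted carbon at substituted nitrogen path, N6-C4 is less advanced than N2-C5. How evenly do the two bonds of a path move? The synchronicity at the transition state of the substituted carbon at substituted nitrogen path, 0.58, is smaller than that at the transition state of the substituted carbon at terminal nitrogen path, 0.70. And the two ring products? The reaction energy in electronic energy between the separate, relaxed molecules of the two sides at ωB97M-V/def2-TZVP//B3LYP-D3(BJ)/def2-SVP in the gas phase on the substituted carbon at substituted nitrogen path, -20.5 kcal/mol, and that on the substituted carbon at terminal nitrogen path, -20.7 kcal/mol, are about the same. How far does the gap between the barriers hang on the level? The barrier in electronic energy above the separated molecules at B3LYP-D3(BJ)/def2-SVP in the gas phase on the substituted carbon at substituted nitrogen path, 9.0 kcal/mol, and that on the substituted carbon at terminal nitrogen path, 9.8 kcal/mol, are about the same.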